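The forecaster could see the two drawn molecules, the list of bonds that change, and what was asked. It could see no number from the calculation: no energy, no distance, no bond order. Partner A is `CC(C)(C)[CH:5]=[C:6]=O`, which bears C5 and C6, and partner B is `CC(C)[CH:8]=[O:9]`, which bears C8 and O9.

Read as a drawing, the change is plain. C5 carries the tert-butyl group, and C6 carries the doubly bonded oxygen of partner A. C8 carries the isopropyl group and is double-bonded to O9 in partner B. C5-C8 forms, C6-O9 forms, C5-C6 drops to a single bond and C8-O9 drops to a single bond. The product has a four-membered ring that holds one ring oxygen and a carbonyl group, with the tert-butyl and isopropyl groups on neighbouring carbons. The drawing names the atoms that meet; how close they stand at the top of the path, and what that costs, it leaves open.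

From these drawings the forecaster reasoned that C6 would be the electrophilic site and O9 the nucleophilic site. It expected O9 to reach C6 first, so C6-O9 should be well on its way at the saddle point. The forecaster expected C5-C8 to stay long there and to close only after the saddle. It thought the tert-butyl group on C5 would help keep that bond stretched. For the barrier the forecaster argued that an uncatalysed path must pay for developing charge separation and for closing a four-membered ring. It expected the free energy to carry a further charge for uniting the two partners. It guessed a figure for the climb from these costs. With one bond well on and the other still long, the forecaster judged that the transition state would be central overall.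

Now to the calculation, starting with the geometry. At the saddle point the optimised structure has a C5-C8 distance of 2.31 Å at the transition state. The forecast of 2.35 Å for C5-C8 is 0.04 Å longer than the calculated value and counts as a hit. The oxygen side of the structure shows a C6-O9 distance of 1.79 Å. The forecast of 1.85 Å for C6-O9 is 0.06 Å longer than the calculated value and counts as a hit. For scale, the path ends with a C5-C8 distance of 1.57 Å at the product end of the path and a C6-O9 distance of 1.36 Å.

Energy comes next. Energies are given in free energy (harmonic, 1 M) at ωB97M-V/def2-TZVP//B3LYP-D3(BJ)/def2-SVP in the gas phase, unless something else is named, and a barrier is counted from the complex of the two partners. Before the shapes change, the frontier orbitals of the two partners can be compared. The gap from the HOMO of partner A to the LUMO of partner B at B3LYP-D3(BJ)/def2-SVP, 5.5 eV, is smaller than the gap from the HOMO of partner B to the LUMO of partner A at B3LYP-D3(BJ)/def2-SVP, 5.9 eV. Getting the two molecules into their saddle-point shapes has a price, and the electronic distortion energy of partner A at B3LYP-D3(BJ)/def2-SVP in the gas phase, 19.8 kcal/mol, is larger than that of partner B, 8.2 kcal/mol. What they give back on meeting is an electronic interaction energy of -8.3 kcal/mol between the two distorted partners at the transition state at B3LYP-D3(BJ)/def2-SVP in the gas phase. The 19.8 kcal/mol of electronic energy to distort partner A, the 8.2 kcal/mol of electronic energy to distort partner B and the electronic interaction energy of -8.3 kcal/mol between them add up to the barrier of 19.7 kcal/mol in electronic energy above the separated molecules at B3LYP-D3(BJ)/def2-SVP in the gas phase. The figure a synthetic chemist reads for this step is a 31.8 kcal/mol barrier in free energy (harmonic, 1 M) above the complex of the two partners at ωB97M-V/def2-TZVP//B3LYP-D3(BJ)/def2-SVP in the gas phase. The blind forecast of 36.0 kcal/mol for the barrier in free energy (harmonic, 1 M) above the complex of the two partners at ωB97M-V/def2-TZVP//B3LYP-D3(BJ)/def2-SVP in the gas phase lies 4.2 kcal/mol over the calculated value. The same calculation also yields a reaction energy in free energy (harmonic, 1 M) between the minima at the two ends of the path at ωB97M-V/def2-TZVP//B3LYP-D3(BJ)/def2-SVP in the gas phase that comes to -16.2 kcal/mol.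

That leaves the look of the saddle point, and for that the bonds themselves are needed. Along the path the bonds change in one stage. By bond order is meant the Wiberg bond order in the IAO basis, by charge the IAO charge, at B3LYP-D3(BJ)/def2-SVP. The structure carries a C5-C8 bond order of 0.31 at the transition state and a C6-O9 bond order of 0.43. The two drawn double bonds stand at a C5-C6 bond order of 1.39 and a C8-O9 bond order of 1.40. C5-C8 has covered 32% of the way to its product bond order, and C6-O9 has covered 40% of the way to its product bond order. On average the two forming bonds stand at 36% of their change in bond order, and the calculation reports a synchronicity of 0.88 at the transition state. As to the look of the transition state, the blind forecast that the transition state would be central does not hold: the saddle point is early.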